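`CC(C)[C:3]1=[CH:9][C:5](C)(C)[S:1][CH:2]=[CH:4]1`

Two methyl groups sit on C5 and an isopropyl group sits on C3 in `CC(C)[C:3]1=[CH:9][C:5](C)(C)[S:1][CH:2]=[CH:4]1>>CC(C)/[C:3]([CH:9]=[C:5](C)C)=[CH:4]/[CH:2]=[S:1]`.

As drawn, from left to right, this step is a six-electron ring opening of a 2H-thiopyran, in which the bond from sulfur to the saturated ring carbon breaks, to an open-chain thiocarbonyl compound with a cis middle double bond.

What else stands on the ring of the reactant? Its six atoms run S1, C2, C4, C3, C9, C5. C2, C4 and C9 each carry one hydrogen. The drawing has two double bonds in the ring, C4-C2 and C9-C3, and S1 is bonded to two carbons, C2 and C5.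

Which bonds change between these atoms? S1-C5 breaks. C4-C2 drops to a single bond, and C9-C3 drops to a single bond. S1-C2 rises to a double bond, C3-C4 rises to a double bond, and C5-C9 rises to a double bond.

What is new in the product? The ring is gone. S1 is now a terminal atom, bonded to C2 alone. C5, with its two methyl groups, ends the other arm, and C3 is the branch point between the two arms.

Electronic energies in the gas phase, barriers from the reactant at its lowest located minimum; both levels on geometries from B3LYP-D3(BJ)/def2-SVP.

22.4 kcal/mol at B3LYP-D3(BJ)/def2-SVP, 30.5 kcal/mol at ωB97M-V/def2-TZVP: this step's barrier moves by +8.1 kcal/mol between the two.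

In its class the 290 steps computed alike have a median move of +8.0 kcal/mol; eight of ten are found in the span from +7.2 kcal/mol to +8.5 kcal/mol: this step lies inside that span.

The ωB97M-V/def2-TZVP barrier of a next step computed alike is estimated from its B3LYP-D3(BJ)/def2-SVP barrier by adding the class's median, and 0.8 kcal/mol is the allowance: the sum lay that near in eight of ten or more of the steps counted.

Left as they are, this step's two barriers are 8.1 kcal/mol apart; counting the median in, the sum is 30.4 kcal/mol, the distance 0.1 kcal/mol: within the allowance.

This step belongs to the 290 steps counted.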